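Shown `FC(F)(F)[C:8]1=[C:2](Cl)[C@H:5]2CC[C@@H:1]1[C:9]2=[O:6]>>[O+:6]#[C-:9].FC(F)(F)[C:8]1=[CH:1]CC[CH:5]=[C:2]1Cl`, the forecaster thought that the carbonyl carbon C9 should leave its bridge between C1 and C5 in a single event. The step drawn here, read from left to right, is a cheletropic loss of carbon monoxide from a cyclic ketone to a diene.

The structures can be read atom by atom. The ketone contains a six-membered carbon ring. The carbonyl carbon C9 spans C1 and C5 of that ring. C2 carries the chlorine and C8 carries the trifluoromethyl group, and these two carbons share the double bond of the reactant. C8 is joined to C1, and C2 is joined to C5. Two bonds break, C5-C9 and C1-C9, and C9 departs with O6 as carbon monoxide. In the ring left behind, C5-C2 rises to a double bond, C8-C1 rises to a double bond, and C2-C8 drops to a single bond. That ring is the diene `FC(F)(F)C1=CCCC=C1Cl`.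

The forecaster reasoned that the chlorine and the trifluoromethyl group should withdraw electron density from the alkene. That alkene would have to donate into the departing bridge, so the loss of the bridge should be slowed slightly. The forecaster argued that a conjugated diene and a very stable small molecule should make the bridged ketone ready to lose carbon monoxide, and it expected a moderate barrier. The two substituents should also make the halves of the frame inequivalent, so the two bridge bonds should break at different rates. The forecaster expected C1-C9 to be somewhat more advanced, because developing electron density at C1 should be better tolerated next to the strongly withdrawing group. C5-C9 was thought to stay a little behind. The forecaster pictured both bonds stretched well short of full cleavage, and it pictured the carbonyl already shortening toward its triple bond. The forecaster concluded that the transition state should be central.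

How high is the climb out of the ketone? Barriers are counted from the minimum at the reactant end of the path; unless something else is named they are given in free energy (low modes after Grimme, 1 atm), in the gas phase, at ωB97X-D/def2-SVP//B3LYP-D3(BJ)/def2-SVP. The calculation yields a barrier of 39.4 kcal/mol in free energy (low modes after Grimme, 1 atm) above the minimum at the reactant end of the path at ωB97X-D/def2-SVP//B3LYP-D3(BJ)/def2-SVP in the gas phase. The blind forecast of 24.0 kcal/mol for the barrier in free energy (low modes after Grimme, 1 atm) above the minimum at the reactant end of the path at ωB97X-D/def2-SVP//B3LYP-D3(BJ)/def2-SVP in the gas phase was 15.4 kcal/mol too low. The two ends of that path are separated by a reaction energy of 6.7 kcal/mol in free energy (low modes after Grimme, 1 atm) between the minima at the two ends of the path at ωB97X-D/def2-SVP//B3LYP-D3(BJ)/def2-SVP in the gas phase.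

How far do the bridge bonds stretch? The ketone has a C5-C9 distance of 1.55 Å at the reactant end of the path and a C1-C9 distance of 1.55 Å. The optimised saddle point has a C5-C9 distance of 2.13 Å at the transition state. The forecast of 2.00 Å for C5-C9 was 0.13 Å too short, which counts as a hit. For the other bridge bond, the calculation has a C1-C9 distance of 2.07 Å. The forecast of 2.12 Å for C1-C9 was 0.05 Å too long, which counts as a hit. Set side by side, C5-C9 at the transition state, 2.13 Å, is longer than C1-C9, 2.07 Å. By these lengths, the forecast that C1-C9 would be the more advanced bond does not hold. This structure carries a single imaginary frequency of 479i cm-1. Of the stretching of the two breaking bonds in the imaginary mode, C1-C9 makes up 57%. The path has a single stage.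

What do the bond orders say? The charges are IAO charges and the bond orders are of Wiberg's kind, in the IAO basis, at B3LYP-D3(BJ)/def2-SVP. The ring carbons show a C5-C2 bond order of 1.38 at the transition state, a C8-C1 bond order of 1.35 and a C2-C8 bond order of 1.34. The departing carbonyl unit shows a C9-O6 bond order of 2.26. The two structures have C9 with a charge of 0.40 e at the reactant end of the path and C9 with a charge of 0.20 e at the transition state. The bond order of C5-C9 at the transition state, 0.38, and that of C1-C9, 0.41, are about the same. C5-C9 stands at 59% of its change in bond order at the transition state, and C1-C9 stands at 55% of its change in bond order. At the transition state, C5-C9 and C1-C9 are about equally far along. The two breaking bonds have made 57% of their change in bond order on average at the transition state. The blind forecast that the transition state would be central holds: this is a central transition state. For steps of this kind the more reliable ωB97M-V/def2-TZVP puts the barrier about 6 kcal/mol lower than ωB97X-D/def2-SVP does. For steps of this kind ωB97M-V/def2-TZVP puts the reaction energy about 9 kcal/mol lower than ωB97X-D/def2-SVP does, which would make it about -2 kcal/mol in free energy for this step. In free energy the path therefore ends below its start, not above.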